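In the ketene `C[CH:6]=[C:9]=O`, the terminal carbon C6 carries a methyl group and one hydrogen, and the central carbon C9 carries the ketene oxygen. In the aldehyde `FC[CH:7]=[O:8]`, the carbonyl carbon C7 carries a fluoromethyl group and one hydrogen, and its double bond goes to O8. The fluorine stands one carbon away from C7, on the side chain, and takes no direct part in the bonds that change. Two bonds form: C6-C7 joins the two carbon ends, and C9-O8 joins the aldehyde oxygen to the central ketene carbon. In the same step, C6-C9 drops to a single bond and C7-O8 drops to a single bond. The oxygen on C9 stays in place as the carbonyl oxygen of the new ester group. The product is a four-membered lactone. Around its ring, the atoms run C6, C7, O8, C9 and back to C6, with the methyl group and the fluoromethyl group on neighbouring ring carbons.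

The fork lies in configuration and in no difference of connectivity. One path is `C[CH:6]=[C:9]=O.FC[CH:7]=[O:8]>>C[C@H:6]1[C:9](=O)[O:8][C@H:7]1CF`, ending in the cis lactone `C[C@H]1C(=O)O[C@H]1CF`. The other is `C[CH:6]=[C:9]=O.FC[CH:7]=[O:8]>>C[C@@H:6]1[C:9](=O)[O:8][C@H:7]1CF`, ending in the trans lactone `C[C@@H:6]1[C:9](=O)[O:8][C@H:7]1CF`. As drawn, the two products carry opposite configuration at C6 and the same configuration at C7. Both paths therefore make and change the same four bonds, and they go by the names cis lactone path and trans lactone path.

Which of the two arrangements reaches its transition state at the lower energy? The forecaster thought that eclipsing between the methyl and fluoromethyl groups would be weak at the transition state because the ring would still be open at the oxygen side. It reasoned that the orientation of the ketene methyl group toward the aldehyde lone pairs and carbonyl dipole would matter instead. The forecaster reasoned that the cis arrangement would keep the ketene hydrogen near the closing oxygen and would let the fluoromethyl dipole lie away from the negative charge developing on the ketene oxygen. The trans arrangement would force the methyl group toward the region where O8 would be swinging in to bond to C9, at a small cost. The forecaster expected that the cis lactone path would have the slightly lower barrier.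

Energies are given in electronic energy at ωB97M-V/def2-TZVP//B3LYP-D3(BJ)/def2-SVP in the gas phase, unless something else is named, and a barrier is counted from the separated molecules. The blind forecast that the cis lactone path would have the lower barrier does not hold: the barrier in electronic energy above the separated molecules at ωB97M-V/def2-TZVP//B3LYP-D3(BJ)/def2-SVP in the gas phase on the cis lactone path, 22.2 kcal/mol, and that on the trans lactone path, 22.2 kcal/mol, are about the same. Written as a direct difference, the barrier in electronic energy above the separated molecules at ωB97M-V/def2-TZVP//B3LYP-D3(BJ)/def2-SVP in the gas phase of the trans lactone path and that of the cis lactone path lie 0.0 kcal/mol apart, which counts as about the same. The cis lactone path and the trans lactone path lie too close to name a winner.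

The comparison now moves to the two saddle points themselves. The charges are IAO charges and the bond orders are of Wiberg's kind, in the IAO basis, at B3LYP-D3(BJ)/def2-SVP. The two paths are about the same in the mean share of their change in bond order that the two forming bonds have made, the charge on C6, the charge on C9, the charge on C7, the charge on O8 and the synchronicity, all at the transition state. On the position of the saddle point along the reaction coordinate, the transition state is early in both paths. How do the two new bonds compare within each structure? C6-C7 and C9-O8 are about equally far along at the transition state of the cis lactone path, and C6-C7 and C9-O8 are about equally far along at the transition state of the trans lactone path.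

The two lactones at the ends of the paths are stereoisomers, and their energies come next. The cis ring comes with a reaction energy on the cis lactone path of -35.4 kcal/mol in electronic energy between the separate, relaxed molecules of the two sides at ωB97M-V/def2-TZVP//B3LYP-D3(BJ)/def2-SVP in the gas phase. The trans ring comes with a reaction energy on the trans lactone path of -36.8 kcal/mol in electronic energy between the separate, relaxed molecules of the two sides at ωB97M-V/def2-TZVP//B3LYP-D3(BJ)/def2-SVP in the gas phase. Set side by side, the reaction energy in electronic energy between the separate, relaxed molecules of the two sides at ωB97M-V/def2-TZVP//B3LYP-D3(BJ)/def2-SVP in the gas phase on the trans lactone path, -36.8 kcal/mol, is lower than that on the cis lactone path, -35.4 kcal/mol. One further pair of barriers comes from the calculation that supplied the geometries. It gives a barrier on the cis lactone path of 18.7 kcal/mol in electronic energy above the separated molecules at B3LYP-D3(BJ)/def2-SVP in the gas phase. Beside this stands a barrier on the trans lactone path of 18.9 kcal/mol in electronic energy above the separated molecules at B3LYP-D3(BJ)/def2-SVP in the gas phase. In direct comparison, the barrier in electronic energy above the separated molecules at B3LYP-D3(BJ)/def2-SVP in the gas phase on the cis lactone path, 18.7 kcal/mol, and that on the trans lactone path, 18.9 kcal/mol, are about the same.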